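Both paths start from the same two molecules, and a sceptic asks what is certain before any energy is named. One molecule is the dipole `[CH:1]#[N+:8][S-:6]`, with C1 and S6 as its two ends and N8 between them. The other is `C[C:7](C)=[N:4]CC#N`, where C7 carries two methyl groups, N4 carries the cyanomethyl group, and a double bond joins the two atoms. Each path joins these partners at two places, and each drawn product holds a five-membered ring. In both products N4-C7 drops to a single bond. C1-N8, triple in the dipole, is drawn double in both.

What differs is which end of the dipole goes to which atom. One way round is drawn as `[CH:1]#[N+:8][S-:6].C[C:7](C)=[N:4]CC#N>>C[C:7]1(C)[S:6][N:8]=[CH:1][N:4]1CC#N`. Here C1-N4 forms and S6-C7 forms: the sulfur end of the dipole lands on C7, and the ring runs C7, S6, N8, C1, N4. This is the carbon to dipole sulfur path. The other way round is drawn as `[CH:1]#[N+:8][S-:6].C[C:7](C)=[N:4]CC#N>>C[C:7]1(C)[CH:1]=[N:8][S:6][N:4]1CC#N`. The carbon to dipole carbon path: this way round is one of two ways in which these two partners could add; calculation alone does not settle which way such partners take in an experiment. Here C1-C7 forms and S6-N4 forms: the carbon end of the dipole lands on C7, and sulfur lands on N4.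

Three things have to be known before either path can be judged. What does each transition state look like? How high is each barrier? What sets the two transition states apart?

The bond orders are of Wiberg's kind, in the IAO basis and the charges are IAO charges, at B3LYP-D3(BJ)/def2-SVP. Now the geometry: what do the two saddle points look like? The optimised structures have 2.04 Å for C1-N4 and 2.98 Å for S6-C7 at the transition state of the carbon to dipole sulfur path. The rival structure has 2.08 Å for C1-C7 and 2.59 Å for S6-N4 at the transition state of the carbon to dipole carbon path. Where on the path do these structures stand? The transition state is early in both paths.

Next come the heights. What follows is electronic energy at ωB97M-V/def2-TZVP on geometries from B3LYP-D3(BJ)/def2-SVP in the gas phase wherever nothing else is named, with each barrier counted from the separated molecules. What separates the two barriers? In the calculation, going from the carbon to dipole sulfur path to the carbon to dipole carbon path raises the barrier in electronic energy above the separated molecules at ωB97M-V/def2-TZVP//B3LYP-D3(BJ)/def2-SVP in the gas phase by 11.1 kcal/mol, from 6.7 kcal/mol to 17.8 kcal/mol. The carbon to dipole sulfur path is favoured over the carbon to dipole carbon path, of the paths computed. A sceptic wants a second reading of the same two barriers before going on. The barrier in electronic energy above the separated molecules at B3LYP-D3(BJ)/def2-SVP in the gas phase on the carbon to dipole carbon path, 11.4 kcal/mol, is higher than that on the carbon to dipole sulfur path, 0.9 kcal/mol.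

What about the products, with their two different rings? The reaction energy in electronic energy between the separate, relaxed molecules of the two sides at ωB97M-V/def2-TZVP//B3LYP-D3(BJ)/def2-SVP in the gas phase on the carbon to dipole carbon path, -36.0 kcal/mol, is higher than that on the carbon to dipole sulfur path, -46.9 kcal/mol.

That leaves the transition states themselves, and what has to be known there is how the charge is spread over the reacting atoms. Sulfur is one end of the dipole, and both ends change partner between the paths. The charge on S6 at the transition state of the carbon to dipole carbon path, 0.16 e, is more positive than that at the transition state of the carbon to dipole sulfur path, -0.10 e. The other end of the dipole is C1. The charge on C1 at the transition state of the carbon to dipole sulfur path, -0.02 e, is more positive than that at the transition state of the carbon to dipole carbon path, -0.06 e. And the two atoms of the former double bond? One saddle point carries C7 with a charge of 0.21 e at the transition state of the carbon to dipole sulfur path and N4 with a charge of -0.25 e. The other carries C7 with a charge of 0.15 e at the transition state of the carbon to dipole carbon path and N4 with a charge of -0.31 e. Does the barrier go along with the charge on C1? In this pair the lower barrier in electronic energy above the separated molecules at ωB97M-V/def2-TZVP//B3LYP-D3(BJ)/def2-SVP in the gas phase goes with the less negative charge on C1 at the transition state.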